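`C[C:7]#[N+:9][O-:5].CN(c1ccccc1)[C:1]#[N:2]>>CN(c1ccccc1)[c:1]1[o:5][n:9][c:7](C)[n:2]1`

`C[C:7]#[N+:9][O-:5].CCN(C)[C:1]#[N:2]>>CCN(C)[c:1]1[o:5][n:9][c:7](C)[n:2]1`

The two reactions shown share their class: either one, taken from left to right as drawn, is a 1,3-dipolar cycloaddition of a nitrile oxide to a cyano group.

The single change between the two structures is one substituent: the phenyl member carries a phenyl group where the ethyl member carries an ethyl group. On the left-hand side of each reaction stand two molecules. One is the nitrile oxide, with a methyl group on C7, a triple bond from C7 to N9, and O5 bonded to N9; N9 bears a positive formal charge and O5 a negative one. The other molecule holds the cyano group, C1 triple-bonded to N2, with C1 attached to a nitrogen that bears a methyl group and the varied group. On the right-hand side stands one molecule, with a ring of five atoms running C1, O5, N9, C7, N2. This ring has two bonds that the left-hand side lacks, C7-N2 and O5-C1. The triple bonds between C7 and N9 and between N2 and C1 are gone; both atom pairs remain bonded within the ring, and the formal charges on N9 and O5 are absent. On both sides the phenyl or ethyl group sits on the unlabelled nitrogen bonded to C1, one atom away from C1.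

Structures are not part of the comparison: reactants and products are those of B3LYP-D3(BJ)/def2-SVP, and so are the harmonic frequencies; lower means further towards the negative; at 1.0 kcal/mol or less apart, two reaction energies are too close to call; for both members the reaction energy is taken between the separate, relaxed molecules of the two sides, right-hand side less left-hand side; the reaction energies compared come from the single level B3LYP-D3(BJ)/def2-SVP, for the gas phase; in the free energies the temperature is 298.15 K and each molecule is an ideal gas at 1 atm; where two molecules become one, the free motion of two is traded for vibration in one, and the entropy so lost puts the reaction energy in free energy above the electronic one.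

In electronic energy, -61.0 kcal/mol is computed as the reaction energy of the phenyl member, -64.8 kcal/mol as that of the ethyl member: the ethyl member is lower in reaction energy by 3.8 kcal/mol.

In free energy the phenyl member shows a reaction energy of -43.9 kcal/mol, the ethyl member one of -47.6 kcal/mol; the ethyl member's reaction energy is the lower of the two, by 3.7 kcal/mol.

The difference, the ethyl member's reaction energy less the phenyl member's, is what a formal exchange would cost or give: the ethyl member's reaction forwards together with the phenyl member's backwards.

On going from electronic energy to free energy the reaction energy of the phenyl member shifts by +17.1 kcal/mol, the one of the ethyl member by +17.2 kcal/mol; that takes the difference from -3.8 kcal/mol to -3.7 kcal/mol: a change of 0.1 kcal/mol.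

The count for this class covers 60 pairs built from 45 reactions: one reaction energy shifts by 17.7 kcal/mol and a pair's difference by 0.5 kcal/mol (median sizes); in eight pairs out of ten the difference changes by 1.3 kcal/mol at most; a lower member can be named in electronic energy in 39 pairs: in free energy the same member is lower in 31, the other in none, and the call is too close in 8; this pair is part of that count.

In the case of one more pair from this class, no correction is applied: the difference in electronic energy is taken over in free energy, and eight times out of ten that misses by 1.3 kcal/mol or less; of the 39 ranked pairs the ranking survives in 31; single reaction energies are shifted at least twice as much, 17.7 kcal/mol against 0.5 kcal/mol in the median; the counts compare one setting with the other and give no verdict on the harmonic treatment.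

The rule, applied to this pair, misses by 0.1 kcal/mol, within the 1.3 kcal/mol allowed; and the ethyl member keeps the lower reaction energy from electronic energy to free energy.

How often such an estimate holds was counted on some computed cases of the class; for further cases it may hold less often.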